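`CCC[C:3]#[N+:9][S-:1].C[C:7](C=O)=[CH2:5]`

Which bonds change in this step, and what barrier does it have in two kinds of calculation?

A propyl chain sits on C3, and a methyl group and a formyl group sit on C7, in the reaction as drawn: `CCC[C:3]#[N+:9][S-:1].C[C:7](C=O)=[CH2:5]>>CCC[C:3]1=[N:9][S:1][C@@:7](C)(C=O)[CH2:5]1`. As drawn, from left to right, this step is a 1,3-dipolar cycloaddition of a nitrile sulfide to an alkene.

Take the nitrile sulfide `CCC[C:3]#[N+:9][S-:1]` atom by atom. C3 carries the propyl chain and is joined by a triple bond to N9. N9 carries S1 and the formal positive charge. S1 stands at the end of the molecule and carries the formal negative charge. The reacting part of this molecule is the three-atom unit C3, N9, S1, with C3 and S1 as its two ends.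

The alkene `[CH2:5]=[C:7](C)C=O` offers the double bond C5-C7. C5 is a methylene end and bears two hydrogens. C7 is the other end and bears no hydrogen: its two groups are the methyl group and the formyl group. The formyl carbon is bonded directly to C7, so its carbon-oxygen double bond stands next to C5-C7. That carbon-oxygen double bond is the same on both sides of the arrow, and so are the methyl group and the propyl chain.

Now the changes. The drawing joins C3 to C5, and C3-C5 forms. It joins S1 to C7, and S1-C7 forms. C5-C7 drops to a single bond. C3-N9, a triple bond in the nitrile sulfide, is a double bond on the right-hand side. No hydrogen changes its place.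

The product `CCC[C:3]1=[N:9][S:1][C@@:7](C)(C=O)[CH2:5]1` holds a new five-membered ring of C3, N9, S1, C7 and C5, with no formal charge on N9 or S1. In it C7 bears S1, C5, the methyl group and the formyl group, and is drawn with one defined configuration.

Barriers from the separated molecules, in electronic energy, in the gas phase, on geometries optimised at B3LYP-D3(BJ)/def2-SVP. 10.4 kcal/mol at B3LYP/def2-SVP, 2.3 kcal/mol at B3LYP-D3(BJ)/def2-SVP: this step's barrier moves by -8.1 kcal/mol between the two. The 453 steps of its class computed alike show -9.6 kcal/mol in the median for that change, eight of ten between -11.5 kcal/mol and -7.5 kcal/mol: this step lies inside that span. In eight of ten or more of these steps the class's median, added to the barrier at B3LYP/def2-SVP, gave the barrier at B3LYP-D3(BJ)/def2-SVP to within 2.1 kcal/mol: on a next step of the class computed alike allow for that much. Tried on this step: 0.8 kcal/mol expected, 2.3 kcal/mol found at B3LYP-D3(BJ)/def2-SVP: off by 1.5 kcal/mol, inside the allowance.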